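Take a look at the two partners as drawn. You start with `C[C:9](C)=[N+:4]=[N-:3]`: C9 carries two methyl groups and is bonded to N4, and N4 is bonded to the end nitrogen N3. The other partner is `C[C:2]#[C:6]c1ccoc1`: C2 and C6 share a triple bond, C2 carries a methyl group, and C6 carries a furan ring.

What can these two do? C9 and N3 are the ends of one chain, C2 and C6 are the ends of the triple bond, and you can join them in two ways. Path 2 is `C[C:9](C)=[N+:4]=[N-:3].C[C:2]#[C:6]c1ccoc1>>C[C:9]1(C)[N:4]=[N:3][C:2](C)=[C:6]1c1ccoc1`: C9-C6 forms and N3-C2 forms. Path 1 is `C[C:9](C)=[N+:4]=[N-:3].C[C:2]#[C:6]c1ccoc1>>C[C:9]1(C)[N:4]=[N:3][C:6](c2ccoc2)=[C:2]1C`: C9-C2 forms and N3-C6 forms. Two bonds form on each path, and each product holds a ring of five atoms: C9, N4, N3, C2 and C6. In both products C9-N4 drops to a single bond and C2-C6 becomes a double bond. So what differs? The neighbours: on path 2 the furan-bearing C6 ends up bonded to C9, and on path 1 it ends up bonded to N3.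

Which pairing would you pick from the drawings alone? The forecaster reasoned that C9 would be the nucleophilic end of the chain and that the two methyl groups would push more electron density onto it. It reasoned that a nucleophile should attack C2, in the mistaken belief that electron deficiency would then develop on C6 next to the furan ring, when such an attack in fact builds up negative charge there. The forecaster thought that C9 with C2 and N3 with C6 would be the electronic match. It argued that C9 with its two methyl groups should approach the methyl on C2 more easily than the broad furan ring on C6. The forecaster expected that path 1 would have the lower barrier, and it guessed the size of the gap.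

What follows is electronic energy at ωB97M-V/def2-TZVP on geometries from B3LYP-D3(BJ)/def2-SVP in the gas phase, with each barrier counted from the separated molecules, wherever nothing else is named. On the barriers themselves, the blind forecast that path 1 would have the lower barrier does not hold: the barrier in electronic energy above the separated molecules at ωB97M-V/def2-TZVP//B3LYP-D3(BJ)/def2-SVP in the gas phase on path 2, 13.6 kcal/mol, is lower than that on path 1, 15.4 kcal/mol. And the gap: the blind forecast of 2.5 kcal/mol for the gap by which path 1 would lie below the other, both barriers taken in electronic energy above the separated molecules at ωB97M-V/def2-TZVP//B3LYP-D3(BJ)/def2-SVP in the gas phase, came out 4.3 kcal/mol too large.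

Path 2 is favoured over path 1, of the paths computed, and the barrier in electronic energy above the separated molecules at ωB97M-V/def2-TZVP//B3LYP-D3(BJ)/def2-SVP in the gas phase of path 1 lies 1.8 kcal/mol above that of path 2.

Now to the saddle points. Here by bond order is meant the Wiberg bond order in the IAO basis, by charge the IAO charge, at B3LYP-D3(BJ)/def2-SVP. How far along the paths do they stand? The transition state is early in both paths. What do the two paths share at that point? The two paths are about the same in the mean share of their change in bond order that the two forming bonds have made, the charge on C9 and the charge on N3, all at the transition state. And where do they part? Look at the synchronicity: the synchronicity at the transition state of path 2, 0.98, is larger than that at the transition state of path 1, 0.90.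

Next, take the two carbons of the triple bond. Path 2 has C6 with a charge of -0.11 e at the transition state of path 2 and C2 with a charge of -0.04 e. Path 1 has C2 with a charge of -0.08 e at the transition state of path 1 and C6 with a charge of -0.09 e.

And the two products? The reaction energy in electronic energy between the separate, relaxed molecules of the two sides at ωB97M-V/def2-TZVP//B3LYP-D3(BJ)/def2-SVP in the gas phase on path 2, -59.9 kcal/mol, and that on path 1, -59.8 kcal/mol, are about the same.

Here is one last comparison of the two paths for you to weigh: the barrier in electronic energy above the separated molecules at B3LYP-D3(BJ)/def2-SVP in the gas phase on path 2, 11.0 kcal/mol, is lower than that on path 1, 12.5 kcal/mol.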